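Exam task: follow the reaction `C/[N+:4]([CH2-:3])=[CH:8]/[C:1](C)=O.C[C:6]#[C:9]CC#N>>C[N:4]1[CH2:3][C:6](C)=[C:9](CC#N)[C@@H:8]1[C:1](C)=O` along its path, and state where its transition state lies and how high its barrier stands.

Two bonds have to be made, C8-C9 and C3-C6, and no bond is drawn as broken. In the drawing, C9-C6 goes from the triple bond of the alkyne to a double bond, and N4-C8 goes from a double bond to a single bond. The step drawn here, read from left to right, is a 1,3-dipolar cycloaddition of an azomethine ylide to an alkyne.

The ylide `[CH2-:3]/[N+:4](C)=[CH:8]\[C:1](C)=O` carries a formal positive charge on N4. That nitrogen bears a methyl group, is joined to the methylene carbon C3, which carries the formal negative charge, and has a double bond to C8. C8 holds one hydrogen and the acetyl group, whose carbonyl carbon is C1. The alkyne `C[C:6]#[C:9]CC#N` has a methyl group on C6 and a cyanomethyl group on C9. As drawn, the methylene end C3 joins the methyl-bearing carbon C6, and C8 joins the cyanomethyl-bearing carbon C9. The product `CC(=O)[C@H]1C(CC#N)=C(C)CN1C` is drawn with a five-membered ring of one nitrogen and four carbons, with a double bond between two of the carbons. The carbonyl group and the cyano group are drawn unchanged, and both stand outside the ring.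

The energies come next. Here the level is B3LYP-D3(BJ)/def2-SVP in the gas phase, energies are told in electronic energy and a barrier is measured from the complex of the two partners, save where something else is named. By bond order is meant the Wiberg bond order in the IAO basis, by charge the IAO charge. The path has a single stage.

Take the pairs C8-C9 and C3-C6 in the calculation: 3% of the way along the stretch of the path in which the bonds change, the electronic energy at B3LYP-D3(BJ)/def2-SVP in the gas phase lies 8.9 kcal/mol above the complex of the two partners; C8-C9 measures 2.80 Å (bond order 0.05), C3-C6 measures 2.69 Å (0.07).

Where on this path does the transition state lie? The transition state comes at 31% of the stretch of the path in which the bonds change. Its shape is s-cis: the non-reacting carbonyl group on C8 has its oxygen on the same side of its bond to C8 as the double bond to N4.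

How high does that saddle point stand? The calculation gives a barrier of 13.8 kcal/mol in electronic energy above the complex of the two partners at B3LYP-D3(BJ)/def2-SVP in the gas phase. Beside it stands a barrier of 14.6 kcal/mol in electronic energy above the complex of the two partners at ωB97M-V/def2-TZVP//B3LYP-D3(BJ)/def2-SVP in the gas phase.

How far have the two forming bonds come at that saddle point? At the transition state the two forming bonds stand, on average, at 24% of their change in bond order; under 40% counts as early and over 60% as late, so it is early; the per cent of the stretch measures something else, the place on the way.

Turn to C8-C9 and C3-C6 once more: 76% of the way along the stretch of the path in which the bonds change, the electronic energy at B3LYP-D3(BJ)/def2-SVP in the gas phase lies 18.5 kcal/mol below the complex of the two partners; C8-C9 measures 1.99 Å (bond order 0.70), C3-C6 measures 1.62 Å (0.91).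

The point at 76% of that stretch is not the path's end: its energy stands 38.8 kcal/mol above the minimum at the product end of the path. The step has a reaction energy that comes to -57.3 kcal/mol in electronic energy between the minima at the two ends of the path at B3LYP-D3(BJ)/def2-SVP in the gas phase.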